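Start with the reactant, `C[C@H]1[C@H](C(=O)N(C)C)[C@@H:7]2[C:5](=O)[O:1][C@H:2]1[CH:8]=[CH:4]2`, and put your finger on C7 and C2, the two bridgehead carbons. What sits on them? Each carries one hydrogen and three ring bonds. What sits next to them? C7 is bonded to an unlabelled ring carbon that bears the dimethylamide group, and C2 is bonded to an unlabelled ring carbon that bears a methyl group. Those two unlabelled carbons are bonded to each other and make up one of the three bridges. The second bridge is the double bond between C4 and C8, with C4 on C7 and C8 on C2. The third bridge is the lactone link: C7 is bonded to the carbonyl carbon C5, C5 to the ring oxygen O1, and O1 to C2. Each bridge has two atoms, so every ring drawn through both bridgeheads has six members.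

Now take the whole change as drawn: `C[C@H]1[C@H](C(=O)N(C)C)[C@@H:7]2[C:5](=O)[O:1][C@H:2]1[CH:8]=[CH:4]2>>O=[C:5]=[O:1].C[C@H]1[C@H](C(=O)N(C)C)[CH:7]=[CH:4][CH:8]=[CH:2]1`.

As drawn, from left to right, this step is a retro-Diels-Alder loss of carbon dioxide from the bicyclic adduct of a 2-pyrone and an alkene.

Which bonds have to go, then? Two bonds break: C7-C5 and C2-O1. No bond forms between atoms that were apart. What leaves the molecule? C5 and O1, with the carbonyl oxygen still on C5, go off as `O=[C:5]=[O:1]`, and O1-C5 rises to a double bond. What remains of the bicycle? The six-membered carbon ring `C[C@@H]1[CH:2]=[CH:8][CH:4]=[CH:7][C@H]1C(=O)N(C)C`. In that ring C7-C4 rises to a double bond, C8-C2 rises to a double bond, and C4-C8 drops to a single bond. C7 and C2 end as ring carbons with one double bond each, and each keeps its hydrogen. C4 and C8 keep their hydrogens too. The carbon with the dimethylamide group and the carbon with the methyl group keep their groups and their hydrogens, and the bond between those two is drawn alike on both sides. Notice what that does to the two breaking bonds: C7-C5 has its carbon end beside the carbon with the dimethylamide group, and C2-O1 has its carbon end beside the carbon with the methyl group.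

At B3LYP-D3(BJ)/def2-SVP in the gas phase: electronic energies, counted from the minimum at the reactant end of the path; a bond's progress is the share made of its change in Wiberg bond order between the path's two ends.

31.7 kcal/mol up to the saddle point, -10.2 kcal/mol from end to end of the path.

At the saddle point C7-C5 measures 1.79 Å (bond order 0.59) and C2-O1 measures 2.20 Å (bond order 0.27).

The 246 steps of its class, computed alike, have a median of 54% for how far the two breaking bonds have come at the saddle point, and eight of ten lie between 53% and 55%; here it is 54% on the mean: this step lies at that median.

Cut in two at their median reaction energy, -9.5 kcal/mol, these steps stand so: the more downhill half has its saddle points at a median of 54%, the other half at 54%: within a point of each other: in this class the two halves do not part; this step is of the more downhill half.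

Three classes, computed alike and ordered by their median reaction energies, each with that median and, behind it, the median of how far the bonds have come at its saddle points: 37 steps of the kind a 1,3-dipolar cycloaddition of a nitrile ylide to a nitrile: -58.2 kcal/mol, 23%; this step's own class, 246 steps: -9.5 kcal/mol, 54%; 49 steps of the kind a 1,5-shift of a silyl group between the two oxygens of a silyl enol ether of a 1,3-dicarbonyl compound: +0.7 kcal/mol, 50%.

Of every 100 steps of this step's class 0 have the bond in C7-C5's place further along at the saddle point, 100 the one in C2-O1's place, and in 0 the two are level or no call can be made; in this step C2-O1 is the further along.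

Eight of ten or more of the steps of this step's class keep within one point of its median; allow for as much on a next step of the class.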